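What has to happen in `CCO/[C:6]([CH3:1])=[CH:8]/[C:5](C)=[O:4]>>CCO[C:6](=[CH2:1])/[CH:8]=[C:5](/C)[OH:4]`, and what barrier does the calculation give for it?

H1-O4 has to form and H1-C1 has to break. The step drawn here, read from left to right, is a [1,5] sigmatropic shift of hydrogen from a methyl group, cis to the carbonyl group, to the oxygen of an enone or enal, giving a dienol. The reactant is an enone: C5 carries the carbonyl oxygen O4 and a methyl group, and it is joined to C8, a carbon bearing one hydrogen. C8 stands in a double bond to C6. C6 bears an ethoxy group and the methyl carbon C1, which holds H1. In the same step, C1-C6 rises to a double bond, C6-C8 drops to a single bond, C8-C5 rises to a double bond and C5-O4 drops to a single bond. The product is a dienol, with a hydroxyl group on C5, where O4 now bears the former H1, and a methylene end at C1.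

Gas phase, electronic energies, barriers from the reactant at its lowest located minimum; the geometries come from B3LYP-D3(BJ)/def2-SVP. +2.7 kcal/mol: by so much this step's barrier moves from B3LYP-D3(BJ)/def2-SVP, 28.0 kcal/mol, to ωB97M-V/def2-TZVP, 30.7 kcal/mol. In its class 225 steps are computed alike, median move +2.9 kcal/mol; eight of ten of those steps lie between +2.1 kcal/mol and +3.7 kcal/mol: this step lies inside that span. For a next step of this class computed alike, add the class's median to its barrier at B3LYP-D3(BJ)/def2-SVP and allow 0.8 kcal/mol either way for the barrier at ωB97M-V/def2-TZVP: it held in eight of ten or more of these steps. Taken as it is, this step's barrier at B3LYP-D3(BJ)/def2-SVP misses the one at ωB97M-V/def2-TZVP by 2.7 kcal/mol; with the median added it reads 30.9 kcal/mol and misses by 0.2 kcal/mol: within the allowance. This step belongs to the 225 steps counted.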